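The forecaster could see the drawn step and the bonds that change, along with the level and the medium: `C[C:7]1=[CH:5][C:9](=O)[C@:6]1(C)c1ccco1>>C/[C:7]([CH:5]=[C:9]=O)=[C:6](\C)c1ccco1`. It could see no number of the calculation, neither an energy nor a length.

What does the drawing hold? The reactant is drawn with a four-membered ring. Its members are C9, C5, C7 and C6. C9 carries the carbonyl oxygen, C5 carries a hydrogen, C7 carries a methyl group, and C6 carries a methyl group and a furyl group. C7 and C5 share the ring double bond. In the product the ring is gone: C9-C6 breaks, C9-C5 rises to a double bond, C7-C6 rises to a double bond and C5-C7 drops to a single bond. The ketene unit runs from C5 through C9 to the oxygen, and the furyl group stays on C6. As drawn, from left to right, this step is an electrocyclic ring opening of a cyclobutenone to a vinylketene.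

How high should the climb be? The forecaster reasoned that the furyl group on C6 would act as a pi donor. It expected that group to support the partial positive character developing at C6. The forecaster concluded that the barrier should lie somewhat below that of an unsubstituted cyclobutenone.

How long should the breaking bond be at the saddle point? The forecaster expected C9-C6 to be stretched past a normal single bond. It expected the two carbons to stay short of complete separation.

What should the saddle point look like? The forecaster expected a strongly downhill opening, and it reasoned that this would pull the saddle toward the reactant side. It reasoned that C6 and its two substituents would have to twist out of the ring plane. The forecaster concluded that this twisting would keep the saddle central.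

Now the height. Energies are given in electronic energy at B3LYP-D3(BJ)/def2-TZVP//B3LYP-D3(BJ)/def2-SVP in the gas phase, unless something else is named, and a barrier is counted from the minimum at the reactant end of the path. The calculation gives a 24.4 kcal/mol barrier in electronic energy above the minimum at the reactant end of the path at B3LYP-D3(BJ)/def2-TZVP//B3LYP-D3(BJ)/def2-SVP in the gas phase. The blind forecast of 25.0 kcal/mol for the barrier in electronic energy above the minimum at the reactant end of the path at B3LYP-D3(BJ)/def2-TZVP//B3LYP-D3(BJ)/def2-SVP in the gas phase lies 0.6 kcal/mol over the calculated value and counts as a hit.

What does the step as a whole come to? The answer is a -2.6 kcal/mol reaction energy in electronic energy between the minima at the two ends of the path at B3LYP-D3(BJ)/def2-TZVP//B3LYP-D3(BJ)/def2-SVP in the gas phase. At this level, the product lies higher in energy than the forecaster's guess of a strongly downhill opening would put it. The path runs in one stage.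

Next comes the length of the breaking bond. The bond that opens the ring goes from C9-C6 measuring 1.59 Å at the reactant end of the path to C9-C6 measuring 2.17 Å at the transition state. The forecast of 2.15 Å for C9-C6 is 0.02 Å shorter than the calculated value and counts as a hit.

The final question is how far each bond has come at the saddle point. Bond orders are Wiberg bond orders in the IAO basis and charges are IAO charges, at B3LYP-D3(BJ)/def2-SVP. The structure shows a bond order of 0.35 for C9-C6 at the transition state, and C9-C6 has made 63% of its change in bond order. Around the ring come a bond order of 1.34 for C9-C5, a bond order of 1.23 for C7-C6 and a bond order of 1.41 for C5-C7. The blind forecast that the transition state would be central does not hold: the saddle point is late. On the same geometries the more reliable ωB97M-V/def2-TZVP gives this step a barrier of 30.4 kcal/mol and a reaction energy of +3.7 kcal/mol. In electronic energy the path therefore ends above its start, not below.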